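Trust nothing that the drawing does not show. At the reactant end of the path the drawing has two separate molecules, and the reaction reads `[CH2:6]=[O+:5][O-:9].CCS[CH:2]=[CH2:7]>>CCS[C@H:2]1[CH2:6][O:5][O:9][CH2:7]1`. As drawn, from left to right, this step is a 1,3-dipolar cycloaddition of a carbonyl oxide to an alkene.

Start with what can be read off. In `[CH2:6]=[O+:5][O-:9]` the central oxygen O5 carries the positive charge; it is joined by a double bond to the methylene carbon C6 and by a single bond to O9, which carries the negative charge. In `CCS[CH:2]=[CH2:7]` the double bond runs between C2 and C7. C2 bears the ethylthio group through sulfur, and C7 is a methylene end. The product `CCS[C@H:2]1[CH2:6][O:5][O:9][CH2:7]1` is a five-membered ring. Its members run C2, C6, O5, O9, C7 around the ring, with the ethylthio group on C2. The drawn product carries no formal charge.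

Now check what has to happen. Two bonds form, C6-C2 and O9-C7. So C6 binds the carbon that bears sulfur, and O9 binds the methylene end. The drawing also demands that C6-O5 drops to a single bond and that C2-C7 drops to a single bond. The transition state in the calculation has the exo shape.

Any claim about these bonds needs a yardstick: the bond orders are of Wiberg's kind, in the IAO basis. Energies need one too: barriers are counted from the complex of the two partners; unless something else is named they are given in electronic energy, in the gas phase, at B3LYP-D3(BJ)/def2-SVP.

Where do the atoms of C6-C2 and O9-C7 stand near the start of the stretch in which these bonds change? At 3% of the stretch of the path in which the bonds change the electronic energy at B3LYP-D3(BJ)/def2-SVP in the gas phase is 1.2 kcal/mol above the complex of the two partners, with C6-C2 at 2.71 Å (bond order 0.09), O9-C7 at 2.56 Å (0.09).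

Now the saddle itself. Where does the transition state lie? The transition state lies at 34% of the stretch of the path in which the bonds change. How high does it stand? The calculation gives a barrier in electronic energy above the complex of the two partners at B3LYP-D3(BJ)/def2-SVP in the gas phase that comes to 3.4 kcal/mol. Beside it stands a barrier in electronic energy above the complex of the two partners at ωB97M-V/def2-TZVP//B3LYP-D3(BJ)/def2-SVP in the gas phase that comes to 5.1 kcal/mol.

A place on the stretch is one measure, and a sceptic asks for another. What do the bond orders say of the same transition state? The two forming bonds have made 24% of their change in bond order at the transition state, on average: by that measure (under 40% early, over 60% late) it is early; where it lies on the way, in per cent of the stretch, is another measure. The path has a single stage.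

What of C6-C2 and O9-C7 on the other side of the transition state? At 49% of the stretch of the path in which the bonds change the electronic energy at B3LYP-D3(BJ)/def2-SVP in the gas phase is 1.0 kcal/mol above the complex of the two partners, with C6-C2 at 2.18 Å (bond order 0.45), O9-C7 at 2.10 Å (0.43). At 49% of that stretch the path is not yet at its end: the energy there lies 55.7 kcal/mol above the minimum at the product end of the path. The step carries a reaction energy of -54.7 kcal/mol in electronic energy between the minima at the two ends of the path at B3LYP-D3(BJ)/def2-SVP in the gas phase.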